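Let us put the two partners on the board, `Br[C:6]([CH:8]=[CH2:7])=[CH2:3]` and `C[Si](C)(C)OC[CH:2]=[O:1]`. Bromine sits on C6, an inner carbon of the four-carbon chain, with the methylene end C3 beside it and C8 on its other side. C8 is bonded to the second methylene end, C7. On the other molecule, the aldehyde carbon C2 carries a silyloxymethyl group, and the aldehyde oxygen is O1. Written as a reaction, we have `Br[C:6]([CH:8]=[CH2:7])=[CH2:3].C[Si](C)(C)OC[CH:2]=[O:1]>>C[Si](C)(C)OC[C@@H:2]1[CH2:3][C:6](Br)=[CH:8][CH2:7][O:1]1`.

As drawn, from left to right, this step is a hetero-Diels-Alder reaction of a diene with a heterodienophile.

Two bonds form, C3-C2 and C7-O1. In the product C6-C8 rises to a double bond, while C3-C6, C8-C7 and C2-O1 each drop to a single bond. The product has a six-membered ring holding O1, and the bromine stays on C6. We are looking at the exo path.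

What would we anticipate from these structures alone? The forecaster reasoned that a carbonyl group would be a poor partner for a simple diene, because of its strong, polarized carbon-oxygen double bond. It reasoned that the bromine on C6 would do little to help, and that the silyloxymethyl group on C2 would neither activate nor deactivate. The forecaster judged that the step would be difficult without a Lewis acid.

For the overall energy, the forecaster reasoned that one carbon-oxygen pi bond and one carbon-carbon pi bond would become two sigma bonds. It expected the diene to lose its conjugation. It expected the six-membered ring to be clearly exothermic. The forecaster thought the gain would be smaller than in an all-carbon case because of the stronger carbonyl pi bond.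

Now to the climb. For everything that comes next, unless the sentence names something else, read every energy as electronic energy at ωB97M-V/def2-TZVP on geometries from B3LYP-D3(BJ)/def2-SVP in the gas phase and every barrier as measured from the separated molecules.

The calculation arrives at a 23.5 kcal/mol barrier above the separated molecules, in electronic energy at ωB97M-V/def2-TZVP//B3LYP-D3(BJ)/def2-SVP in the gas phase.

The blind forecast of 28.0 kcal/mol for the barrier in electronic energy above the separated molecules at ωB97M-V/def2-TZVP//B3LYP-D3(BJ)/def2-SVP in the gas phase proved 4.5 kcal/mol too high.

Let us keep the geometries and vary the method. With the saddle point and the minima on both sides kept as optimised at B3LYP-D3(BJ)/def2-SVP, the barrier in electronic energy above the separated molecules in the gas phase comes to 17.4 kcal/mol at B3LYP-D3(BJ)/def2-SVP, 16.7 kcal/mol at B3LYP-D3(BJ)/6-31G(d), 21.4 kcal/mol at B3LYP-D3(BJ)/def2-TZVP, 24.2 kcal/mol at ωB97X-D/def2-TZVP and 23.5 kcal/mol at ωB97M-V/def2-TZVP.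

We can take the shifts one at a time. With B3LYP-D3(BJ)/def2-SVP as the reference, B3LYP-D3(BJ)/6-31G(d)//B3LYP-D3(BJ)/def2-SVP moves the barrier, counted from the separated molecules, by no more than 0.7 kcal/mol, in electronic energy in the gas phase: the two values count as about the same. Next, with B3LYP-D3(BJ)/def2-SVP as the reference, B3LYP-D3(BJ)/def2-TZVP//B3LYP-D3(BJ)/def2-SVP gives a barrier, counted from the separated molecules, that is 4.0 kcal/mol higher, in electronic energy in the gas phase. Then, with B3LYP-D3(BJ)/def2-SVP as the reference, ωB97X-D/def2-TZVP//B3LYP-D3(BJ)/def2-SVP gives a barrier, counted from the separated molecules, that is 6.8 kcal/mol higher, in electronic energy in the gas phase.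

Where does the step lead? The path closes on a reaction energy of -24.2 kcal/mol between the minima at the two ends of the path, in electronic energy at B3LYP-D3(BJ)/def2-SVP in the gas phase. We also have a reaction energy of -26.7 kcal/mol between the minima at the two ends of the path, in electronic energy at ωB97M-V/def2-TZVP//B3LYP-D3(BJ)/def2-SVP in the gas phase. The two sides show a reaction energy of -30.3 kcal/mol between the separate, relaxed molecules of the two sides, in electronic energy at ωB97M-V/def2-TZVP//B3LYP-D3(BJ)/def2-SVP in the gas phase.

The blind forecast of -15.0 kcal/mol for the reaction energy in electronic energy between the separate, relaxed molecules of the two sides at ωB97M-V/def2-TZVP//B3LYP-D3(BJ)/def2-SVP in the gas phase proved 15.3 kcal/mol too high.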